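`CO[C:8]1=[CH:4]C[CH:6]=[CH:5]1.N#C/[CH:1]=[CH:7]/C#N`

Two carbon-carbon bonds have to be made, C4-C1 and C6-C7, and no bond is broken outright. The partners are `CO[C:8]1=[CH:4]C[CH:6]=[CH:5]1` and `N#C/[CH:1]=[CH:7]/C#N`, and what they give is `CO[C:8]1=[CH:5][C@@H:6]2C[C@H:4]1[C@H:1](C#N)[C@H:7]2C#N`.

What else has to change along the way? In the ring compound, C4-C8 and C5-C6 each drop to a single bond. C8-C5, the link that joins these two, rises to a double bond. In the dinitrile, C1-C7 drops to a single bond. The methoxy group stays on C8, and each of C1 and C7 keeps its cyano group.

What shape does the crossing point take? C4, C8, C5 and C6 form a chain in one partner, and C7 and C1 are joined in the other. At the saddle point the reacting atoms form a ring of six atoms. The saddle point and the minima on both sides were optimised at B3LYP-D3(BJ)/def2-SVP in the gas phase; every other level named below is a single point on those structures.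

How high is the barrier, and how does the number depend on the level that is asked? A convention is needed before any energy: unless something else is named, an energy here is an electronic energy at B3LYP-D3(BJ)/def2-SVP in the gas phase, and a barrier is counted from the separated molecules.

What does each level say of the barrier? Computed across the three levels, with the saddle point and the minima on both sides kept as optimised at B3LYP-D3(BJ)/def2-SVP, the barrier in electronic energy above the separated molecules in the gas phase comes to 3.6 kcal/mol at B3LYP-D3(BJ)/def2-SVP, 13.9 kcal/mol at B3LYP/6-31G(d) and 6.4 kcal/mol at M06-2X/6-311+G(d,p).

How does the product stand against the two reactants? The geometry's own level yields a reaction energy in electronic energy between the separate, relaxed molecules of the two sides at B3LYP-D3(BJ)/def2-SVP in the gas phase that comes to -30.7 kcal/mol. The next level in the series has a reaction energy in electronic energy between the separate, relaxed molecules of the two sides at B3LYP/6-31G(d)//B3LYP-D3(BJ)/def2-SVP in the gas phase that comes to -21.8 kcal/mol. The third level has a reaction energy in electronic energy between the separate, relaxed molecules of the two sides at M06-2X/6-311+G(d,p)//B3LYP-D3(BJ)/def2-SVP in the gas phase that comes to -34.7 kcal/mol.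

What, then, are the shifts of the barrier against the geometry's own level? For one of the two single-point levels, going from B3LYP-D3(BJ)/def2-SVP to B3LYP/6-31G(d)//B3LYP-D3(BJ)/def2-SVP, in electronic energy in the gas phase, raises the barrier, counted from the separated molecules, by 10.3 kcal/mol. For the other, going from B3LYP-D3(BJ)/def2-SVP to M06-2X/6-311+G(d,p)//B3LYP-D3(BJ)/def2-SVP, in electronic energy in the gas phase, raises the barrier, counted from the separated molecules, by 2.8 kcal/mol.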